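Which bonds have to be made and which broken, by atom label, in `C1CC1[N+:3](=[CH2:6])[O-:1].COC[C:4]#[C:7]C>>COC[C:4]1=[C:7](C)[O:1][N:3](C2CC2)[CH2:6]1`?

As drawn, from left to right, this step is a 1,3-dipolar cycloaddition of a nitrone to an alkyne. Two bonds form, C6-C4 and O1-C7, and the drawing shows none broken.

What does each molecule bring to those bonds? In the nitrone, C6 is a methylene end, doubly bonded to N3. N3 has a formal positive charge and bears a cyclopropyl group. O1 has a formal negative charge and is singly bonded to N3. The alkyne is internal: C4 bears a methoxymethyl group and C7 a methyl group.

Which end of the nitrone meets which carbon of the alkyne? The methylene end C6 bonds to C4, the carbon with the methoxymethyl group, and O1 bonds to C7, the carbon with the methyl group.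

What becomes of the multiple bonds? C6-N3 drops to a single bond. C4-C7, a triple bond in the alkyne, is a double bond in the product. The product has no formal charges, and O1, N3, C6, C4 and C7 make up its five-membered ring.

Barriers are told in electronic energy, at B3LYP-D3(BJ)/def2-SVP; as its zero a barrier has the separated molecules; nothing was optimised in a solvent model: the gas-phase geometries are kept, and the energy in such a model is computed on them as they are.

This step's barrier is 6.8 kcal/mol in the gas phase and 8.9 kcal/mol in a conductor-like polarizable continuum model of toluene; the shift with the change of medium is +2.1 kcal/mol.

Across the 474 steps counted in this class, the median shift of the barrier is +2.1 kcal/mol; eight of ten lie between +1.3 kcal/mol and +2.7 kcal/mol; this step belongs to those counted and lies within that span.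

Turning to a further step of this class, the barrier in the conductor-like model of toluene is estimated as the one in the gas phase plus 2.1 kcal/mol, in most cases within 0.8 kcal/mol (so far does the span reach from its median); such a margin leaves the continuum model's own error aside.

Put to this step, the rule gives 6.8 kcal/mol plus 2.1 kcal/mol, or 8.9 kcal/mol: to the tenth the barrier computed in the conductor-like model of toluene; without the 2.1 kcal/mol of the rule the gap is 2.1 kcal/mol.

How often such an estimate holds was counted on some computed cases of the class; for further cases it may hold less often.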